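In `C[C:1]#[N+:7][N-:2]/[CH:8]=[N:4]/c1ccccc1>>C[c:1]1[n:7][n:2][cH:8][n:4]1-c1ccccc1` the one bond to be made is C1-N4, and the bonds whose drawing has to be rewritten are C1-N7, N2-C8 and C8-N4. As drawn, from left to right, this step is a ring closure of an N-imidoyl nitrile imine to a 4H-1,2,4-triazole. The reactant is an open chain. At one end, C1 bears a methyl group and is joined by a triple bond to N7, which carries the formal positive charge. N7 is bonded to N2, which carries the formal negative charge. N2 is singly bonded to C8, a carbon with one hydrogen, and C8 is doubly bonded to N4, which bears a phenyl group. The product is a neutral five-membered ring of three nitrogens and two carbons. C1-N4 is the new bond, and it closes that ring. No bond of the reactant is gone. N2-C8 rises to a double bond, and C8-N4 drops to a single bond. C1-N7, drawn triple in the reactant, is a ring bond in the product. In the product, C1 holds its methyl group between two ring nitrogens, and N4 is bonded to C1, C8 and the phenyl group.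

Electronic energies in the gas phase are used throughout; both levels are run on one set of geometries, from B3LYP-D3(BJ)/def2-SVP; by reaction energy is meant the difference between the reactant and the product, each at its lowest located minimum. From B3LYP-D3(BJ)/def2-SVP to B3LYP-D3(BJ)/def2-TZVP this step's reaction energy goes from -49.5 kcal/mol to -48.5 kcal/mol: the reaction energy shifts by +1.0 kcal/mol. Over 33 counted steps of this class, the shift has a median of +1.2 kcal/mol, eight of ten from +1.0 kcal/mol to +2.2 kcal/mol; this step is among those counted and lies at the lower end of that span. For a further step of this class, add 1.2 kcal/mol to its reaction energy at B3LYP-D3(BJ)/def2-SVP to estimate the one at B3LYP-D3(BJ)/def2-TZVP, give or take 1.0 kcal/mol (how far the span above reaches from its median); it is the shift's spread that the margin measures: how near either level comes to the true value is another matter. Applied to this step, the rule turns -49.5 kcal/mol into -48.3 kcal/mol (plus 1.2 kcal/mol); at B3LYP-D3(BJ)/def2-TZVP the calculation gives -48.5 kcal/mol, a gap of 0.2 kcal/mol, inside the margin. With the geometries unchanged, a better level, ωB97M-V/def2-TZVP, gives this step a reaction energy of -57.4 kcal/mol.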